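Notes on one saddle point and its several barriers. Reaction as drawn: `C[C:6](C)=[N+:1]=[N-:2].CCO[CH:3]=[C:9](C)C>>CCO[CH:3]1[C:6](C)(C)[N:1]=[N:2][C:9]1(C)C`. On the left, C6 of `C[C:6](C)=[N+:1]=[N-:2]` carries two methyl groups and is double-bonded to N1, and N2 sits at the end of that chain; N1 bears the formal plus charge, N2 the formal minus. In `CCO[CH:3]=[C:9](C)C`, C3 carries one hydrogen and the ethoxy oxygen, and C9, at the other end of the double bond, carries two methyl groups. Two bonds form, C6-C3 and N2-C9. C6-N1 drops to a single bond, and so does C3-C9. As drawn, the product holds a ring of five atoms: C3, C6, N1, N2 and C9. C3 keeps the ethoxy oxygen there, and C6 and C9 each keep their two methyl groups.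

As drawn, from left to right, this step is a 1,3-dipolar cycloaddition of a diazo compound to an alkene.

How high is the saddle point between these structures? When someone says "the barrier" of this step, which number is meant, and how far apart do the candidates sit?

Start from the bare electronic energy. What follows is electronic energy at ωB97M-V/def2-TZVP on geometries from B3LYP-D3(BJ)/def2-SVP in the gas phase, with each barrier counted from the separated molecules, wherever nothing else is named. Here the saddle point stands at a barrier of 16.1 kcal/mol above the separated molecules, in electronic energy at ωB97M-V/def2-TZVP//B3LYP-D3(BJ)/def2-SVP in the gas phase.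

Now through the kinds of energy, one at a time. Zero-point energy goes in next, and the saddle point comes to a barrier of 17.1 kcal/mol above the separated molecules, in electronic energy with zero-point energy at ωB97M-V/def2-TZVP//B3LYP-D3(BJ)/def2-SVP in the gas phase. The enthalpy of activation is the enthalpy of the saddle point minus that of the separated reactants, with zero-point, thermal and pressure-volume terms included. For this step the calculation has a barrier of 16.4 kcal/mol above the separated molecules, in enthalpy at ωB97M-V/def2-TZVP//B3LYP-D3(BJ)/def2-SVP in the gas phase. Free energy is the next kind; in its harmonic form the step has a barrier of 30.5 kcal/mol above the separated molecules, in free energy (harmonic, 1 atm) at ωB97M-V/def2-TZVP//B3LYP-D3(BJ)/def2-SVP in the gas phase. With the low modes treated after Grimme, the entry is a barrier of 30.9 kcal/mol above the separated molecules, in free energy (low modes after Grimme, 1 atm) at ωB97M-V/def2-TZVP//B3LYP-D3(BJ)/def2-SVP in the gas phase. The standard state is the last switch: the harmonic free energy then gives a barrier of 28.6 kcal/mol above the separated molecules, in free energy (harmonic, 1 M) at ωB97M-V/def2-TZVP//B3LYP-D3(BJ)/def2-SVP in the gas phase, and the low-mode version gives a barrier of 29.0 kcal/mol above the separated molecules, in free energy (low modes after Grimme, 1 M) at ωB97M-V/def2-TZVP//B3LYP-D3(BJ)/def2-SVP in the gas phase.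

Now where the step leads. The step has a -24.6 kcal/mol reaction energy between the minima at the two ends of the path, in electronic energy at B3LYP-D3(BJ)/def2-SVP in the gas phase. The same step has a -34.6 kcal/mol reaction energy between the minima at the two ends of the path, in electronic energy at ωB97M-V/def2-TZVP//B3LYP-D3(BJ)/def2-SVP in the gas phase.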